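In `C[C@@:7]1(c2ccncc2)[CH2:6][CH:9]=[N:4]1>>C/[C:7](c1ccncc1)=[N:4]\[CH:9]=[CH2:6]` one bond has to break, C6-C7, and no bond between separate atoms is drawn as forming. The ring opens to a chain in which C7, N4, C9 and C6 stay joined in that order. Along this chain, C9-N4 drops to a single bond, N4-C7 rises to a double bond, and C6-C9 rises to a double bond.

The second reactant of the pair is `C[C@:7]1(C[Si](C)(C)C)[CH2:6][CH:9]=[N:4]1`. The two reactants differ in one group on C7: the 4-pyridyl group of the first stands where the second carries a (trimethylsilyl)methyl group, and both keep the methyl group on that atom. The varied group therefore sits directly on a reacting atom, C7, which is an end of the breaking bond and also an end of N4-C7.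

Three questions are open. What does this exchange do to the barrier? How long is C6-C7 at the saddle point of each member? Where does each step end?

For the energies, unless something else is named, barriers are counted from the reactant at its lowest located minimum and given in electronic energy, in the gas phase, at ωB97M-V/def2-TZVP//B3LYP-D3(BJ)/def2-SVP. With the group on C7 exchanged, going from the 4-pyridyl member to the (trimethylsilyl)methyl member lowers the barrier in electronic energy above the reactant at its lowest located minimum at ωB97M-V/def2-TZVP//B3LYP-D3(BJ)/def2-SVP in the gas phase by 3.0 kcal/mol, from 36.7 kcal/mol to 33.7 kcal/mol.

The group stands on an end of the breaking bond. The next thing to inspect is the length of C6-C7 at each saddle point. In the optimised structures, C6-C7 at the transition state of the 4-pyridyl member, 2.17 Å, and that bond at the transition state of the (trimethylsilyl)methyl member, 2.15 Å, are about the same. How far has the rearrangement as a whole come at that point? For the description of such progress, the bond orders are of Wiberg's kind, in the IAO basis, at B3LYP-D3(BJ)/def2-SVP. Along the path, the transition state is central in both members.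

Each step ends at an open chain, `C=C/N=C(\C)c1ccncc1` for the 4-pyridyl member and `C=C/N=C(\C)C[Si](C)(C)C` for the (trimethylsilyl)methyl member. Between ring and chain, the reaction energy in electronic energy between the reactant and the product, each at its lowest located minimum at ωB97M-V/def2-TZVP//B3LYP-D3(BJ)/def2-SVP in the gas phase for the 4-pyridyl member, -4.7 kcal/mol, is higher than that for the (trimethylsilyl)methyl member, -7.0 kcal/mol.

The pair of barriers can also be read at the level of the geometries, and there the barrier in electronic energy above the reactant at its lowest located minimum at B3LYP-D3(BJ)/def2-SVP in the gas phase for the 4-pyridyl member, 31.6 kcal/mol, is higher than that for the (trimethylsilyl)methyl member, 30.1 kcal/mol.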